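`CC[CH:8]=[C:5]=O.Fc1cc(F)cc([CH:9]=[O:7])c1>>CC[C@H:8]1[C:5](=O)[O:7][C@@H:9]1c1cc(F)cc(F)c1`

`O=[C:5]=[CH:8]F.Fc1cc(F)cc([CH:9]=[O:7])c1>>O=[C:5]1[C@@H:8](F)[C@H:9](c2cc(F)cc(F)c2)[O:7]1`

Taken from left to right as drawn, the one reaction is a [2+2] cycloaddition of a ketene with a carbonyl compound to a beta-lactone and so is the other.

The single change between the two structures is the group on C8: the ethyl member carries an ethyl group there, bound through its methylene carbon, and the fluoro member carries a fluorine atom. The left-hand side of each reaction holds two separate molecules. One is the ketene, with C8 doubly bonded to C5 and C5 doubly bonded to its oxygen. The other, the same in both members, is an aldehyde with a carbon-oxygen double bond between C9 and O7, and C9 bears a phenyl ring with two fluorine atoms. The right-hand side of each reaction is one molecule, a beta-lactone with a four-membered ring. C5, O7, C9 and C8 are the atoms of that ring, and C5 is its carbonyl carbon. For both members, the right-hand side has two bonds that the left-hand side lacks: C8-C9 forms, joining the ketene carbon to the aldehyde carbon, and C5-O7 forms, joining the other ketene carbon to the aldehyde oxygen. C8-C5 drops to a single bond, and C9-O7 drops to a single bond. Each pair of atoms bonded on the left-hand side is still bonded on the right-hand side. The changed group stands directly on C8 on both sides, and C8 is an atom whose bonds change: at the end of the ketene on the left-hand side, and in the ring between C5 and C9 on the right-hand side.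

The reaction energies compared are electronic ones, from the single level B3LYP-D3(BJ)/def2-SVP; either member's reaction energy is a difference between the separate, relaxed molecules of the two sides: right-hand side less left-hand side; a difference of 1.0 kcal/mol or less is too close to call; above that, the lower reaction energy is the more negative or less positive one; the same structures, those optimised in the gas phase, are used in both media.

The ethyl member has a reaction energy of -30.8 kcal/mol in the gas phase, the fluoro member one of -40.0 kcal/mol; the difference comes to 9.2 kcal/mol, and the lower value belongs to the fluoro member.

In a conductor-like polarizable continuum model of acetonitrile, -31.4 kcal/mol is computed as the reaction energy of the ethyl member, -40.3 kcal/mol as that of the fluoro member, so that the fluoro member lies 8.9 kcal/mol lower.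

Run the fluoro member's reaction forwards and the ethyl member's backwards, on paper: the energy of that exchange is the fluoro member's reaction energy less the ethyl member's.

The shifts from the gas phase to the conductor-like model of acetonitrile are -0.6 kcal/mol (the ethyl member) and -0.3 kcal/mol (the fluoro member); the difference reads -9.2 kcal/mol in the gas phase and -8.9 kcal/mol in the conductor-like model of acetonitrile and so changes by 0.3 kcal/mol.

Within the class (461 counted pairs from 357 reactions), 0.3 kcal/mol is the median size of a difference's change, 0.5 kcal/mol that of a reaction energy's shift; in eight pairs out of ten the change is 0.8 kcal/mol or less; of 393 pairs with a lower member in the gas phase, that member is still the lower in the conductor-like model of acetonitrile in 383, the other one in none, and the call is too close in 10; this pair was itself counted.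

For one more pair from the class, the difference in the gas phase serves as the estimate in the conductor-like model of acetonitrile, to within 0.8 kcal/mol eight times out of ten; of the 393 ranked pairs the ranking survives in 383; for a single reaction energy the median shift is 0.5 kcal/mol, above the difference's 0.3 kcal/mol yet under two times that; the 0.8 kcal/mol reflects how the differences scatter, not how accurate the continuum model is.

Held against that rule, this pair's difference changes by 0.3 kcal/mol, within the rule's 0.8 kcal/mol; the ranking is the same both times: the fluoro member lies lower in the gas phase and in the conductor-like model of acetonitrile.

How often such an estimate holds was counted on some computed cases of the class; for further cases it may hold less often.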